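Study notes on one step, so that I can run it in my head later: `Fc1ccc([C:1]#[N+:9][O-:5])cc1.C[C:3]#[CH:7]>>C[c:3]1[o:5][n:9][c:1](-c2ccc(F)cc2)[cH:7]1`.

The forecaster thought of bending before anything else: the linear alkyne would have to bend, and the dipole would have to bend too.

The step drawn here, read from left to right, is a 1,3-dipolar cycloaddition of a nitrile oxide to an alkyne.

Before going on with that reasoning, let me read the drawing properly. On the left, C1 carries the para-fluorophenyl ring and is triple-bonded to N9. N9 bears the formal positive charge, and O5, attached to N9, bears the formal negative charge. The other molecule is a chain of three carbons: C7 is the terminal alkyne carbon with its hydrogen, and C3 is the internal alkyne carbon with the methyl group. Partner A is `[O-:5][N+:9]#[C:1]c1ccc(F)cc1`, which bears C1, O5 and N9, and partner B is `[CH:7]#[C:3]C`, which bears C3 and C7. Two bonds form, C1-C7 and O5-C3. On the right, C3, O5, N9, C1 and C7 make up a five-membered ring, with the methyl group on C3, the fluorinated ring on C1 and the hydrogen on C7.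

Back to the forecast. The forecaster reasoned that both of those bends would be paid for in the barrier. It reasoned that the fluorinated ring would neither speed nor slow the step much. The forecaster pictured C1 as an electrophilic dipole carbon and C7 as a nucleophilic terminal carbon. That pair should make the shorter contact at the transition state, and O5-C3 should stay the longer one. The forecaster judged the small oxygen able to close onto the methyl-bearing C3 at little cost. It concluded that both new bonds would still be long at the transition state, with the alkyne only partly bent. A strongly exothermic step should also go with an early transition state.

Now the optimised structures, starting with geometry. At the saddle point the reacting atoms form a ring of five atoms. How far apart are the atoms of the two new bonds there? The calculation finds a C1-C7 distance of 2.21 Å at the transition state. The forecast of 2.22 Å for C1-C7 was 0.01 Å too long, which counts as a hit. On the carbon-oxygen side, the same saddle point has an O5-C3 distance of 2.40 Å. The forecast of 2.45 Å for O5-C3 was 0.05 Å too long, which counts as a hit. For scale, the path holds a C1-C7 distance of 1.43 Å at the product end of the path and an O5-C3 distance of 1.35 Å.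

Next, the electrons. By bond order is meant the Wiberg bond order in the IAO basis, by charge the IAO charge, at B3LYP-D3(BJ)/def2-SVP. The two new bonds come with a bond order of 0.27 for C1-C7 at the transition state and a bond order of 0.17 for O5-C3. The bonds already present in the partners carry numbers as well, and the same point has a bond order of 1.42 for N9-O5, a bond order of 2.08 for C1-N9 and a bond order of 2.61 for C7-C3. Measured against the whole path, C1-C7 stands at 22% of its change in bond order, and O5-C3 stands at 15% of its change in bond order. On average the two forming bonds stand at 19% of their change in bond order, with a synchronicity of 0.82 at the transition state. How far along is the transition state as a whole? The blind forecast that the transition state would be early holds: the transition state is early. The path runs in one stage.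

Then the charge and the orbitals. Across the two partners, partner B has given up 0.03 e of charge at the transition state, and partner A has taken up 0.03 e of charge at the transition state. For the frontier orbitals, partner A brings the HOMO of partner A at -6.5 eV at B3LYP-D3(BJ)/def2-SVP and the LUMO of partner A at -1.6 eV at B3LYP-D3(BJ)/def2-SVP. Partner B brings the HOMO of partner B at -7.3 eV at B3LYP-D3(BJ)/def2-SVP and the LUMO of partner B at 1.3 eV at B3LYP-D3(BJ)/def2-SVP. Pairing them across the partners, the gap from the HOMO of partner A to the LUMO of partner B at B3LYP-D3(BJ)/def2-SVP, 7.8 eV, is larger than the gap from the HOMO of partner B to the LUMO of partner A at B3LYP-D3(BJ)/def2-SVP, 5.8 eV.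

Energies come at the end of these notes, and they need their convention stated. Energies are given in electronic energy at ωB97M-V/def2-TZVP//B3LYP-D3(BJ)/def2-SVP in the gas phase, unless something else is named, and a barrier is counted from the separated molecules. Getting each partner into its transition-state geometry has a price, and partner A pays an electronic distortion energy of partner A of 17.0 kcal/mol at B3LYP-D3(BJ)/def2-SVP in the gas phase. Partner B pays an electronic distortion energy of partner B of 5.5 kcal/mol at B3LYP-D3(BJ)/def2-SVP in the gas phase. Set against these stands an electronic interaction energy of -12.0 kcal/mol between the two distorted partners at the transition state at B3LYP-D3(BJ)/def2-SVP in the gas phase. The step as a whole comes with a reaction energy of -85.7 kcal/mol in electronic energy between the separate, relaxed molecules of the two sides at ωB97M-V/def2-TZVP//B3LYP-D3(BJ)/def2-SVP in the gas phase. Now the climb itself. The calculation has a barrier of 10.6 kcal/mol in electronic energy above the separated molecules at B3LYP-D3(BJ)/def2-SVP in the gas phase. The figure these notes count by is a barrier of 14.8 kcal/mol in electronic energy above the separated molecules at ωB97M-V/def2-TZVP//B3LYP-D3(BJ)/def2-SVP in the gas phase. The blind forecast of 13.0 kcal/mol for the barrier in electronic energy above the separated molecules at ωB97M-V/def2-TZVP//B3LYP-D3(BJ)/def2-SVP in the gas phase was 1.8 kcal/mol too low, which counts as a hit.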